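Which bonds change in `N[C:7](N)=[N:3]O.C[C:4](N)=[O:5]>>C[C:4]1(N)[O:5][C:7](N)(N)[N:3]1O`, and how do I read the barrier of this step?

C4-N3 and O5-C7 are the two new bonds that have to form, while C4-O5 and C7-N3 each drop to a single bond. The class of this step gathers steps that start from two molecules, drawn from a public data set and recomputed at one level, in each of which, as here, a carbon-nitrogen bond forms, a carbon-oxygen bond forms, a carbon-nitrogen double bond becomes a single bond and a carbon-oxygen double bond becomes a single bond. Of a structure only the changing bonds, and which of them have an atom in common, decide on membership; 9 non-hydrogen atoms is the largest member's size.

Now take the two molecules in turn. In `N[C:7](N)=[N:3]O`, a hydroxyguanidine, C7 carries two amino groups and is double-bonded to N3, and N3 carries a hydroxyl group. In `C[C:4](N)=[O:5]`, which is acetamide, C4 carries a methyl group and an amino group and is double-bonded to O5. The new links cross between the molecules: N3 of the hydroxyguanidine joins the amide carbon C4, and the amide oxygen O5 joins C7. At the saddle point the reacting atoms form a ring of four atoms. What is new in the product, `C[C:4]1(N)[O:5][C:7](N)(N)[N:3]1O`, is a four-membered ring of two carbons, one oxygen and one nitrogen, in which C4 now bears its methyl and amino groups as two single-bonded substituents beside O5 and N3, C7 bears its two amino groups beside the same two ring atoms, N3 bears the hydroxyl group, and O5 is bonded to the two ring carbons alone.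

One level throughout, B3LYP-D3(BJ)/def2-SVP, geometries and harmonic frequencies included; 298.15 K, ideal gases at 1 atm each; in this class two molecules meet at the saddle point; each barrier is taken from the separated molecules. Three terms lead from the electronic barrier to the free energy of activation: zero-point energy, thermal enthalpy, and minus the temperature times the entropy, each as a change. A correction of +15.2 kcal/mol leads from this step's barrier of 34.5 kcal/mol in electronic energy to 49.7 kcal/mol in free energy. Two molecules become one unit at the saddle point, so free motion turns into vibration: the entropy term alone comes to +15.6 kcal/mol. Among 46 steps of this class the correction runs from +12.8 kcal/mol to +15.1 kcal/mol in four cases of five, with +14.1 kcal/mol as its median; the step told here lies over that range. A margin of 1.3 kcal/mol around the electronic barrier plus 14.1 kcal/mol took in at least four in five of these steps: keep it for a further step. This step's own sum, 48.6 kcal/mol, misses the computed 49.7 kcal/mol by 1.1 kcal/mol: inside the margin; the margin is the longer of that range's two sides from the median, so a step beyond the end nearer the median can still lie inside it.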